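`C/[N+:7]([CH2-:8])=[CH:6]\C#N.COC(=O)[CH:1]=[CH2:3]`

Bonds to make: C6-C1 and C8-C3, both new on the product side of `C/[N+:7]([CH2-:8])=[CH:6]\C#N.COC(=O)[CH:1]=[CH2:3]>>COC(=O)[C@H:1]1[C@H:6](C#N)[N:7](C)[CH2:8][CH2:3]1`. The step drawn here, read from left to right, is a 1,3-dipolar cycloaddition of an azomethine ylide to an alkene. Bonds to break: none outright, as no atom leaves either partner. C1-C3 drops to a single bond. On the left, the ylide `[CH2-:8]/[N+:7](C)=[CH:6]/C#N` is a chain of three atoms: C6, N7, C8. N7 carries the formal positive charge and a methyl group, and has a double bond to C6. C8 is a methylene end with the formal negative charge. C6 carries one hydrogen and the cyano group. The alkene `[CH2:3]=[CH:1]C(=O)OC` is a methyl ester: C1 carries one hydrogen and the methoxycarbonyl group, and C3 is a terminal methylene. The product `COC(=O)[C@@H:1]1[CH2:3][CH2:8][N:7](C)[C@H:6]1C#N` is a neutral five-membered ring, running C1, C6, N7, C8, C3 and back to C1. N7 has lost its formal charge and now has three single bonds, to C6, to C8 and to its methyl group. C8 has lost its formal charge too, and C8 and C3 are neighbouring ring methylenes. C1 and C6 are the two stereocentres as drawn, with the ester group on C1 and the cyano group on C6. By reaction energy is meant the difference between the separate, relaxed molecules of the two sides; the comparison is of electronic energies in the gas phase; the geometries come from B3LYP-D3(BJ)/def2-SVP and stay the same at both levels. At B3LYP/def2-SVP this step's reaction energy is -49.5 kcal/mol; at B3LYP-D3(BJ)/def2-SVP it is -56.8 kcal/mol; that is a shift of -7.3 kcal/mol. In this class, with 449 steps counted, the same change of level shifts the reaction energy by -8.0 kcal/mol in the median, by -9.3 kcal/mol to -6.5 kcal/mol in eight of ten; this step is among those counted and lies inside that span. Given a further step of the class, take 8.0 kcal/mol off its reaction energy at B3LYP/def2-SVP to estimate the one at B3LYP-D3(BJ)/def2-SVP, give or take 1.5 kcal/mol, as far as that span reaches from the median; such a margin covers the move from one level to the other and says nothing of the error left at the second. Applied to this step, the rule turns -49.5 kcal/mol into -57.5 kcal/mol (less 8.0 kcal/mol), against -56.8 kcal/mol at B3LYP-D3(BJ)/def2-SVP, 0.7 kcal/mol away, inside the margin.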